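`COC(=O)[C:6](=[CH2:7])[CH2:4][Se@:8](C)=[O:5]`

C6 carries the ester group and is double-bonded to the terminal methylene carbon C7. Its other neighbour, the methylene carbon C4, is bonded to Se8, and Se8 also holds a methyl group and the oxygen O5. The step is drawn as `COC(=O)[C:6](=[CH2:7])[CH2:4][Se@:8](C)=[O:5]>>COC(=O)[C:6]([CH2:7][O:5][Se:8]C)=[CH2:4]`.

The step drawn here, read from left to right, is a [2,3]-sigmatropic rearrangement of an allylic sulfoxide or selenoxide (the Mislow-Evans type).

Which bonds change? Comparing the two sides, C7-O5 forms and C4-Se8 breaks in the same step. C6-C4 rises to a double bond, while C7-C6 and Se8-O5 each drop to a single bond. The reacting atoms form a ring of five atoms at the transition state.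

What would the structures lead one to expect? One would expect O5 to act as a nucleophile toward C7, since the polarized selenium-oxygen bond should put negative charge on the oxygen. The forecaster reasoned that conjugation of the ester group with the C7-C6 double bond would make C7 receptive to the oxygen, and that this should lower the barrier relative to an unactivated allyl selenoxide. The forecaster expected the ester group to stay conjugated in the product. The forecaster argued that trading a weak selenium-oxygen double bond and a carbon-selenium bond for a strong carbon-oxygen bond and a selenium-oxygen single bond would release energy.

How high is the barrier? The level is ωB97M-V/def2-TZVP//B3LYP-D3(BJ)/def2-SVP in the gas phase, the energies are given in electronic energy and a barrier is counted from the reactant at its lowest located minimum, unless something else is named. The step has to clear a barrier of 13.9 kcal/mol at ωB97M-V/def2-TZVP//B3LYP-D3(BJ)/def2-SVP in the gas phase, in electronic energy, above the reactant at its lowest located minimum. The blind forecast of 12.0 kcal/mol for the barrier in electronic energy above the reactant at its lowest located minimum at ωB97M-V/def2-TZVP//B3LYP-D3(BJ)/def2-SVP in the gas phase was 1.9 kcal/mol too low, which counts as a hit.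

What happens to that figure in other kinds of energy? Zero-point energy comes in first, with a barrier of 13.6 kcal/mol at ωB97M-V/def2-TZVP//B3LYP-D3(BJ)/def2-SVP in the gas phase, in electronic energy with zero-point energy, above the reactant at its lowest located minimum. Enthalpy brings a barrier of 13.2 kcal/mol at ωB97M-V/def2-TZVP//B3LYP-D3(BJ)/def2-SVP in the gas phase, in enthalpy, above the reactant at its lowest located minimum. The harmonic treatment of free energy brings a barrier of 14.2 kcal/mol at ωB97M-V/def2-TZVP//B3LYP-D3(BJ)/def2-SVP in the gas phase, in free energy (harmonic, 1 atm), above the reactant at its lowest located minimum. A different handling of the low modes gives a barrier of 13.9 kcal/mol at ωB97M-V/def2-TZVP//B3LYP-D3(BJ)/def2-SVP in the gas phase, in free energy (low modes after Grimme, 1 atm), above the reactant at its lowest located minimum.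

One choice remains. The standard state of a free energy for dissolved species is the reference concentration to which that free energy is referred, a fixed amount of substance per volume in place of a fixed gas pressure. Changing the standard state brings a barrier of 14.2 kcal/mol at ωB97M-V/def2-TZVP//B3LYP-D3(BJ)/def2-SVP in the gas phase, in free energy (harmonic, 1 M), above the reactant at its lowest located minimum. Its partner with the Grimme treatment is a barrier of 13.9 kcal/mol at ωB97M-V/def2-TZVP//B3LYP-D3(BJ)/def2-SVP in the gas phase, in free energy (low modes after Grimme, 1 M), above the reactant at its lowest located minimum.

Where does the step lead? The path ends with a reaction energy of -12.1 kcal/mol at ωB97M-V/def2-TZVP//B3LYP-D3(BJ)/def2-SVP in the gas phase, in electronic energy, between the minima at the two ends of the path. The separate species give a reaction energy of -12.1 kcal/mol at ωB97M-V/def2-TZVP//B3LYP-D3(BJ)/def2-SVP in the gas phase, in electronic energy, between the reactant and the product, each at its lowest located minimum. The geometry method itself gives a reaction energy of -15.1 kcal/mol at B3LYP-D3(BJ)/def2-SVP in the gas phase, in electronic energy, between the minima at the two ends of the path. The blind forecast of -12.0 kcal/mol for the reaction energy in electronic energy between the reactant and the product, each at its lowest located minimum at ωB97M-V/def2-TZVP//B3LYP-D3(BJ)/def2-SVP in the gas phase was 0.1 kcal/mol too high, which counts as a hit.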